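What can be read off before any number is known? Take the isopropyl member as drawn: `CC[CH:8]=[N+:1]=[N-:4].CC(C)[C:5]#[CH:9]>>CC[C@H:8]1[N:1]=[N:4][C:5](C(C)C)=[CH:9]1`. The ethoxy member differs in one group: `CC[CH:8]=[N+:1]=[N-:4].CCO[C:5]#[CH:9]>>CCO[C:5]1=[CH:9][C@H:8](CC)[N:1]=[N:4]1`. In both, the diazo partner `CC[CH:8]=[N+:1]=[N-:4]` carries an ethyl group on C8, and C9 of the alkyne carries a hydrogen. Does the change sit on a reacting atom? It does: the varied group stands on C5, and the new bond N4-C5 forms at that very carbon. In the ethoxy member an oxygen is attached directly to C5; in the isopropyl member a carbon is. With C8-C9 as the second new bond, a ring of five atoms closes.

What might one group do that the other cannot? The forecaster pictured C5 taking on cation-like character in the transition state. It reasoned that the oxygen lone pair of the ethoxy group would stabilise that character. An isopropyl group was thought to offer only a weak inductive effect. The forecaster expected the ethoxy member to have the lower barrier. It guessed a size for the gap as well.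

Unless something else is named, barriers are counted from the separated molecules and given in electronic energy, in the gas phase, at ωB97M-V/def2-TZVP//B3LYP-D3(BJ)/def2-SVP. As to the order of the two members, the blind forecast that the ethoxy member would have the lower barrier does not hold: the barrier in electronic energy above the separated molecules at ωB97M-V/def2-TZVP//B3LYP-D3(BJ)/def2-SVP in the gas phase for the isopropyl member, 13.9 kcal/mol, is lower than that for the ethoxy member, 15.2 kcal/mol. The blind forecast of 3.0 kcal/mol for the gap by which the ethoxy member would lie below the other, both barriers taken in electronic energy above the separated molecules at ωB97M-V/def2-TZVP//B3LYP-D3(BJ)/def2-SVP in the gas phase, came out 4.3 kcal/mol too large. Put as one difference between the members, the barrier in electronic energy above the separated molecules at ωB97M-V/def2-TZVP//B3LYP-D3(BJ)/def2-SVP in the gas phase of the isopropyl member lies 1.3 kcal/mol below that of the ethoxy member.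

That difference alone says nothing about the saddle points, so what has to be known next is how far each new bond has come. By bond order is meant the Wiberg bond order in the IAO basis, at B3LYP-D3(BJ)/def2-SVP. The bonds to ask about are N4-C5, at the carbon with the varied group, and C8-C9. The two members are about the same in the mean share of their change in bond order that the two forming bonds have made, the share of its change in bond order that C8-C9 has made and the share of its change in bond order that N4-C5 has made, all at the transition state. And where does each saddle point stand on its path? The transition state is early in both members.

How evenly do the two new bonds change? The calculation sets a synchronicity of 0.79 at the transition state of the ethoxy member beside a synchronicity of 0.84 at the transition state of the isopropyl member.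

Where does the step end? The reaction energy in electronic energy between the separate, relaxed molecules of the two sides at ωB97M-V/def2-TZVP//B3LYP-D3(BJ)/def2-SVP in the gas phase for the ethoxy member, -67.9 kcal/mol, is lower than that for the isopropyl member, -60.0 kcal/mol.

One question remains: what do the two barriers look like at the level that supplied the geometries? The barrier in electronic energy above the separated molecules at B3LYP-D3(BJ)/def2-SVP in the gas phase for the ethoxy member, 11.2 kcal/mol, and that for the isopropyl member, 10.4 kcal/mol, are about the same.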